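Take the ring of six reacting atoms at the saddle point of this reaction: `C[NH:5][CH:8](C)[NH2:7].[H]/[N:4]=[N:9]\[H]>>C/[N:5]=[CH:8]/C.[NH2:4][NH:9][NH2:7]`. Around that ring run N5, H5, N4, N9, N7 and C8, and C8 closes it on N5.

What must a careful reader know before trusting any figure for this step? The drawn structures answer part of that. H5 passes from N5 to N4, so N5-H5 breaks and N4-H5 forms. N7 passes from C8 to N9, so C8-N7 breaks and N9-N7 forms. C8-N5 rises to a double bond, and N9-N4 drops to a single bond.

The structures leave the energies open. The saddle point and the minima on both sides were optimised at B3LYP-D3(BJ)/def2-SVP. The other three levels, B3LYP/def2-SVP, M06-2X/def2-TZVP and ωB97M-V/def2-TZVP, are single points on those geometries. How high is the saddle point? How far does that number differ from level to level? And where do the products stand relative to the reactants?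

Unless something else is named, an energy here is an electronic energy at B3LYP-D3(BJ)/def2-SVP in the gas phase, and a barrier is counted from the separated molecules. The starting figure for the step is a barrier in electronic energy above the separated molecules at B3LYP-D3(BJ)/def2-SVP in the gas phase that comes to 43.7 kcal/mol. One figure invites a check, and the first single point brings a barrier in electronic energy above the separated molecules at B3LYP/def2-SVP//B3LYP-D3(BJ)/def2-SVP in the gas phase that comes to 48.5 kcal/mol. The next single point yields a barrier in electronic energy above the separated molecules at M06-2X/def2-TZVP//B3LYP-D3(BJ)/def2-SVP in the gas phase that comes to 55.6 kcal/mol. The last of them gives a barrier in electronic energy above the separated molecules at ωB97M-V/def2-TZVP//B3LYP-D3(BJ)/def2-SVP in the gas phase that comes to 56.3 kcal/mol.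

What of the two ends of the step, taken as relaxed molecules? The optimised structures carry a reaction energy of 7.3 kcal/mol in electronic energy between the separate, relaxed molecules of the two sides at B3LYP-D3(BJ)/def2-SVP in the gas phase. The first single point has a reaction energy of 5.5 kcal/mol in electronic energy between the separate, relaxed molecules of the two sides at B3LYP/def2-SVP//B3LYP-D3(BJ)/def2-SVP in the gas phase. Next comes a reaction energy of 8.3 kcal/mol in electronic energy between the separate, relaxed molecules of the two sides at M06-2X/def2-TZVP//B3LYP-D3(BJ)/def2-SVP in the gas phase. The last single point brings a reaction energy of 9.0 kcal/mol in electronic energy between the separate, relaxed molecules of the two sides at ωB97M-V/def2-TZVP//B3LYP-D3(BJ)/def2-SVP in the gas phase.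

One question stays open: what is the exact size and direction of each difference in the barrier, measured from the level of the geometries?

In electronic energy in the gas phase, the change from B3LYP-D3(BJ)/def2-SVP to B3LYP/def2-SVP//B3LYP-D3(BJ)/def2-SVP raises the barrier, counted from the separated molecules, by 4.8 kcal/mol. Next, in electronic energy in the gas phase, the change from B3LYP-D3(BJ)/def2-SVP to M06-2X/def2-TZVP//B3LYP-D3(BJ)/def2-SVP raises the barrier, counted from the separated molecules, by 11.9 kcal/mol. Finally, in electronic energy in the gas phase, the change from B3LYP-D3(BJ)/def2-SVP to ωB97M-V/def2-TZVP//B3LYP-D3(BJ)/def2-SVP raises the barrier, counted from the separated molecules, by 12.7 kcal/mol.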